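Which groups sit at the reacting atoms? In `CC[CH:5]=[N+:2]=[N-:1].CN(C)[CH:6]=[CH2:3]>>CC[C@H:5]1[N:2]=[N:1][C@H:6](N(C)C)[CH2:3]1`, an ethyl group and a hydrogen sit on C5 of the diazo compound, and a double bond joins C5 to N2. N2 carries the formal positive charge, and N1, at the end of the chain, carries the formal negative charge. In the alkene, a dimethylamino group and a hydrogen sit on C6, and C3 is a methylene end.

As drawn, from left to right, this step is a 1,3-dipolar cycloaddition of a diazo compound to an alkene.

Which atoms meet? The two ends of the diazo chain, C5 and N1, meet the two ends of the alkene. C5 meets C3, the methylene end, and N1 meets C6, the carbon that bears the dimethylamino group. Two bonds form, C5-C3 and N1-C6.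

What becomes of the bonds already there? No bond breaks as drawn. C5-N2 drops to a single bond, and C3-C6 drops to a single bond. N2-N1 is drawn double on both sides of the arrow. The bond from C5 to the ethyl group and the bond from C6 to the amine nitrogen are single on both sides, and that nitrogen stays outside the bonds that change.

What shape do the reacting atoms take at the saddle point? There C5, N2, N1, C6 and C3 form a ring of five atoms.

What is new in the product? The two new bonds close a ring of five atoms in `CC[C@@H:5]1[CH2:3][C@@H:6](N(C)C)[N:1]=[N:2]1`, and the drawing holds no formal charge. C5 now bears the ethyl group and C6 the dimethylamino group, each with its hydrogen, and each is a stereocentre as drawn. C3 is a ring methylene, and the two nitrogens stand in the ring as a double-bonded pair.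

The geometries come from B3LYP-D3(BJ)/def2-SVP; the barriers, electronic energies in the gas phase, count from the separated molecules. This step's barrier is 13.1 kcal/mol at B3LYP-D3(BJ)/def2-SVP and 17.6 kcal/mol at ωB97M-V/def2-TZVP: it moves by +4.5 kcal/mol. Of its class 633 steps are computed alike: for them that move has a median of +4.0 kcal/mol, and eight of ten lie between +3.2 kcal/mol and +5.8 kcal/mol: this step lies inside that span. A next step of this class computed alike: its barrier at B3LYP-D3(BJ)/def2-SVP plus the class's median, give or take 1.8 kcal/mol, is what to expect at ωB97M-V/def2-TZVP: it held in eight of ten or more of these steps. Held against this step: the sum, 17.1 kcal/mol, lies 0.5 kcal/mol from the barrier at ωB97M-V/def2-TZVP, 17.6 kcal/mol: inside the allowance.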